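`[H]/[N:3]=[N:7]/[C:2](=C)[C:9](N)=O`

The reacting atoms carry very different groups. C2 bears a methylene group through a carbon-carbon double bond, and its two other neighbours are N7 and the carbonyl carbon C9. C9 belongs to a primary amide and bears an oxygen and an amino group. N7 is joined to N3 by a double bond, and N3 carries one hydrogen and nothing else. The reactant is therefore an open chain: a nitrogen-nitrogen double bond ending in that hydrogen, attached to a carbon that holds both the methylene group and the amide. The step as drawn is `[H]/[N:3]=[N:7]/[C:2](=C)[C:9](N)=O>>C=[C:2]=[N:7][NH:3][C:9](N)=O`.

A class means here the same pattern of bonds that form, break or change their order, between the same elements; its members are steps of two public data sets, computed anew.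

All the changes lie among four atoms: C9, C2, N7 and N3. The amide carbon C9 leaves C2 and attaches to the far nitrogen. C9-C2 breaks and C9-N3 forms as the new bond. C2-N7 rises to a double bond. N7-N3 drops to a single bond. At the saddle point, these reacting atoms form a ring of four atoms.

Nothing enters or leaves: reactant and product are isomers. The oxygen and the amino group stay on C9 throughout, the hydrogen stays on N3, and the methylene group stays on C2. New in the product is a run of two adjacent double bonds from the methylene carbon through C2 to N7. C2 now bears no group beyond those two double bonds. N3 now bears the carbonyl carbon, and the carbonyl group stands between N3 and the amino group.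

Gas phase, electronic energies, barriers from the minimum at the reactant end of the path; the geometries come from B3LYP-D3(BJ)/def2-SVP. This step's barrier is 66.3 kcal/mol at B3LYP/def2-SVP and 66.6 kcal/mol at B3LYP-D3(BJ)/def2-SVP: it moves by +0.3 kcal/mol. Among the 30 steps of its class computed alike the median move is -0.5 kcal/mol; between -1.1 kcal/mol and +0.3 kcal/mol lie eight of ten: this step lies at the upper edge of that span. The class's median move, -0.5 kcal/mol, is small: what counts on a next step of this class computed alike is the allowance: the barrier at B3LYP/def2-SVP with the median added came within 0.8 kcal/mol of the barrier at B3LYP-D3(BJ)/def2-SVP in eight of ten or more of these steps. This step's own sum, 65.8 kcal/mol, misses its barrier at B3LYP-D3(BJ)/def2-SVP by 0.8 kcal/mol: within the allowance; with nothing added the two barriers lie 0.3 kcal/mol apart; this step is one of the 30 steps counted.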